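Start with what you can read off the structures, `C[CH:3](C)[S+:7](C)C` and `Clc1cc[n:5]cc1`. In the cation, C3 carries two methyl groups and one hydrogen, and it is bonded to S7. S7 bears the positive charge and two methyl groups of its own. The neutral partner is a six-membered ring with one nitrogen in it. That nitrogen is N5, and the chlorine stands on the ring carbon opposite N5.

What has to happen? Here is the step as drawn: `Clc1cc[n:5]cc1.C[CH:3](C)[S+:7](C)C>>C[CH:3](C)[n+:5]1ccc(Cl)cc1.C[S:7]C`. As drawn, from left to right, this step is a bimolecular transfer of an alkyl group from an onium salt to an azine. The new bond N5-C3 forms, and C3-S7 breaks. In the product the positive charge stands on N5, and S7 has become the sulfur of neutral dimethyl sulfide.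

How high should the climb be, if all you have are these structures? The forecaster reasoned that the two methyl groups on C3 would hamper the attack of N5 from the side opposite S7. It thought they would also help to carry a partial positive charge on C3. The forecaster expected dimethyl sulfide to be an excellent leaving group, as a stable neutral molecule. It reasoned that the chlorine would make N5 somewhat less nucleophilic. The forecaster reasoned from these effects to a figure for the barrier.

And the energy of the whole step? The forecaster expected energy to be released, reasoning that the new carbon-nitrogen bond would be stronger than the lost carbon-sulfur bond and that the charge would be better spread over the ring than on sulfur. It thought the isopropyl group and the chlorine would trim that driving force.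

Now you need the conventions. Barriers are counted from the separated molecules; the geometries were optimised in that medium too; unless something else is named they are given in electronic energy, in a conductor-like polarizable continuum model of acetonitrile, at ωB97M-V/def2-TZVP//B3LYP-D3(BJ)/ma-def2-SVP (with p functions on hydrogen). The calculation finds a 25.0 kcal/mol barrier in electronic energy above the separated molecules at ωB97M-V/def2-TZVP//B3LYP-D3(BJ)/ma-def2-SVP (with p functions on hydrogen) in a conductor-like polarizable continuum model of acetonitrile. The blind forecast of 24.0 kcal/mol for the barrier in electronic energy above the separated molecules at ωB97M-V/def2-TZVP//B3LYP-D3(BJ)/ma-def2-SVP (with p functions on hydrogen) in a conductor-like polarizable continuum model of acetonitrile lies 1.0 kcal/mol under the calculated value and counts as a hit.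

Is that the barrier? Keep in mind that every number from here on belongs to one and the same saddle point. Zero-point energy is the vibrational energy that a molecule keeps even at absolute zero. Include that term and the climb stands at a 24.2 kcal/mol barrier in electronic energy with zero-point energy above the separated molecules at ωB97M-V/def2-TZVP//B3LYP-D3(BJ)/ma-def2-SVP (with p functions on hydrogen) in a conductor-like polarizable continuum model of acetonitrile. Next comes enthalpy, and there you have a 25.0 kcal/mol barrier in enthalpy above the separated molecules at ωB97M-V/def2-TZVP//B3LYP-D3(BJ)/ma-def2-SVP (with p functions on hydrogen) in a conductor-like polarizable continuum model of acetonitrile.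

What about free energy? Going from electronic energy to free energy (harmonic, 1 atm) at B3LYP-D3(BJ)/ma-def2-SVP (with p functions on hydrogen) in a conductor-like polarizable continuum model of acetonitrile raises the barrier, counted from the separated molecules, by 8.5 kcal/mol. Now change the treatment of the low modes. Going from electronic energy to free energy (low modes after Grimme, 1 atm) at B3LYP-D3(BJ)/ma-def2-SVP (with p functions on hydrogen) in a conductor-like polarizable continuum model of acetonitrile raises the barrier, counted from the separated molecules, by 10.5 kcal/mol. Change the standard state as well and you arrive at a 33.6 kcal/mol barrier in free energy (low modes after Grimme, 1 M) above the separated molecules at ωB97M-V/def2-TZVP//B3LYP-D3(BJ)/ma-def2-SVP (with p functions on hydrogen) in a conductor-like polarizable continuum model of acetonitrile. Go back to harmonic modes at that standard state and you have a 31.6 kcal/mol barrier in free energy (harmonic, 1 M) above the separated molecules at ωB97M-V/def2-TZVP//B3LYP-D3(BJ)/ma-def2-SVP (with p functions on hydrogen) in a conductor-like polarizable continuum model of acetonitrile.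

And where does the step lead? The path ends with a reaction energy in electronic energy between the minima at the two ends of the path at ωB97M-V/def2-TZVP//B3LYP-D3(BJ)/ma-def2-SVP (with p functions on hydrogen) in a conductor-like polarizable continuum model of acetonitrile that comes to -8.2 kcal/mol. The geometry method gives a reaction energy in electronic energy between the minima at the two ends of the path at B3LYP-D3(BJ)/ma-def2-SVP (with p functions on hydrogen) in a conductor-like polarizable continuum model of acetonitrile that comes to -11.6 kcal/mol. You also get a reaction energy in electronic energy between the separate, relaxed molecules of the two sides at ωB97M-V/def2-TZVP//B3LYP-D3(BJ)/ma-def2-SVP (with p functions on hydrogen) in a conductor-like polarizable continuum model of acetonitrile that comes to -8.4 kcal/mol. The blind forecast of -8.0 kcal/mol for the reaction energy in electronic energy between the separate, relaxed molecules of the two sides at ωB97M-V/def2-TZVP//B3LYP-D3(BJ)/ma-def2-SVP (with p functions on hydrogen) in a conductor-like polarizable continuum model of acetonitrile lies 0.4 kcal/mol over the calculated value and counts as a hit.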